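`C[C:6](C)([OH:3])/[C:5](N)=[CH:8]/N`

What does it take to make C8-O3 and break C6-O3? Start from the reaction as drawn: `C[C:6](C)([OH:3])/[C:5](N)=[CH:8]/N>>C[C:6](C)=[C:5](N)[CH:8](N)[OH:3]`. In this step a carbon-oxygen bond forms, a carbon-oxygen bond breaks, a carbon-carbon single bond becomes a double bond and a carbon-carbon double bond becomes a single bond; the steps of its class, steps that start from one molecule, taken from two public data sets and computed anew, all share this pattern of bonds between the same elements. In the steps of one class the same bonds change and the same ones share an atom; the members have at most 10 non-hydrogen atoms.

Now look at the reactant with me. What kind of molecule is it? You have a neutral open chain with no ring in the drawing. C6 has four neighbours: two methyl groups, the hydroxyl oxygen O3 and C5. C5 carries an amino group and is double-bonded to C8. And C8? It carries one hydrogen and a second amino group. Where does the oxygen have to go? You find O3 on C6 in the reactant and on C8 in the product, with C5 between those two carbons. Which bonds change besides the two at the oxygen? C5-C8 drops to a single bond, and C6-C5 rises to a double bond. Which atoms take part? O3, C6, C5 and C8, and at the saddle point these reacting atoms form a ring of four atoms. What is new in the product? A double bond now joins C6, with its two methyl groups, to C5, with its amino group, and C8 bears a hydrogen, an amino group and the hydroxyl oxygen.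

The two barriers told here count from the minimum at the reactant end of the path; in this class one molecule passes through the saddle point; all at B3LYP-D3(BJ)/def2-SVP in the gas phase, the geometries and harmonic frequencies too. To the electronic barrier is added the change in zero-point energy, the energy that a molecule's vibrations keep even at absolute zero. With zero-point energy the barrier of this step reads 52.7 kcal/mol, in electronic energy 55.1 kcal/mol: they differ by the correction, -2.4 kcal/mol. Over 284 counted steps of the class: a median correction of -2.5 kcal/mol, -3.2 kcal/mol to -1.6 kcal/mol for four in five; this step's correction lies inside that range. To estimate a further step of this class, take 2.5 kcal/mol off its electronic barrier and expect to be within 0.9 kcal/mol, as for at least four in five counted steps. Applied here the rule yields 52.6 kcal/mol, the calculation 52.7 kcal/mol; that leaves 0.1 kcal/mol, which is inside the margin.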